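Problem. Take the reaction `C=C[CH:8]=[O:1].C[CH2:4][CH2:6][OH:9]>>[O:9]=[CH2:6].C=C[CH:8]([OH:1])[CH2:4]C`, in which `C=CC=O` and `CCCO` give `C=O` and `C=CC(O)CC`. How high is the barrier, and how long are the four forming and breaking bonds at the transition state? The convention for the answer comes next. The saddle point and the energies are the RGD1 data set's: electronic energies at B3LYP-D3/TZVP in the gas phase, each side as the set optimised it, each molecule on its own. The set assigned the saddle point to this reaction with a trained classifier and reports no path followed from it at a DFT level. Bond orders (Wiberg, IAO basis) and IAO charges are ours, at B3LYP-D3(BJ)/def2-SVP on the set's geometries.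

Solution. What has to be known before anything else is which bonds change. In the reactants, C4 is bonded to C6, C6 carries O9, and O9 carries H9; C8 is the aldehyde carbon with a double bond to O1. In the products, C4 sits on C8 and the former H9 sits on O1, while C6 and O9 remain as the small carbonyl product. So C4-C8 forms, H9-O1 forms, C6-C4 breaks and O9-H9 breaks. C6-O9 rises to a double bond, and C8-O1 drops to a single bond.

What shape does the transition state take? Going round from O1 through C8, C4, C6, O9 and H9, the reacting atoms form a ring of six atoms.

How long is each changing bond in that ring? The optimised saddle point has lengths of 2.34 Å for C4-C8 and 1.09 Å for H9-O1 and 2.21 Å for C6-C4 and 1.32 Å for O9-H9 at the transition state.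

Do the two new bonds stand equally far in bond order? The computed shares speak to that: C4-C8 stands at 38% of its change in bond order, and H9-O1 stands at 63% of its change in bond order. On the two taken side by side, at the transition state, C4-C8 is less advanced than H9-O1.

And the two bonds that break? Here C6-C4 stands at 59% of its change in bond order at the transition state, and O9-H9 stands at 64% of its change in bond order.

Where does the saddle point lie overall? In the calculation, the transition state is central.

How high is the climb? The calculation gives a barrier of 65.1 kcal/mol above the separate reactants.

What does the product side cost or return? The two sides differ by a reaction energy that comes to 9.6 kcal/mol.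

What of the way back? It has a reverse barrier above the separate products that comes to 55.5 kcal/mol.

Answer: a barrier of 65.1 kcal/mol above the separate reactants at B3LYP-D3/TZVP; C4-C8 at 2.34 Å and H9-O1 at 1.09 Å and C6-C4 at 2.21 Å and O9-H9 at 1.32 Å at the transition state.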